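`[BH3-:5][NH3+:8].C[C:3](C)=[N:1]c1ccccc1Cl>>[BH2:5][NH2:8].C[CH:3](C)[NH:1]c1ccccc1Cl`

`[BH3-:5][NH3+:8].C[C:3](C)=[N:1]c1c(F)c(F)c(F)c(F)c1F>>[BH2:5][NH2:8].C[CH:3](C)[NH:1]c1c(F)c(F)c(F)c(F)c1F`

Each of the two reactions drawn here, read from left to right, is a transfer of two hydrogens from an amine borane to an imine.

The 2-chlorophenyl member and the pentafluorophenyl member share the same amine borane, in which B5 and N8 are joined and each carries three hydrogens; B5 bears a formal negative charge and N8 a formal positive charge. H5 is one of the hydrogens on B5, and H8 is one of those on N8. The two imines share a common core: C3 carries two methyl groups and is double-bonded to N1. In each reaction two bonds break, B5-H5 and H8-N8, and two bonds form, H5-C3 and H8-N1. C3-N1 drops to a single bond. The one group that differs is the aryl ring on N1: it stands directly on an atom that receives a new bond, one atom removed from C3. In the 2-chlorophenyl member this six-membered ring holds one chlorine, on a ring carbon adjacent to the carbon bonded to N1, and the other four positions bear hydrogen. In the pentafluorophenyl member all five ring carbons not bonded to N1 bear fluorine. Each reaction gives the same aminoborane, with two hydrogens on B5 and two on N8, and a secondary amine in which N1 carries the former H8, the aryl ring and C3, while C3 carries the former H5 and the two methyl groups.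

For either member a barrier is the height above the separated molecules; the barriers are told in electronic energy, in the gas phase; the geometries come from B3LYP-D3(BJ)/def2-SVP for both levels; gaps of 1.0 kcal/mol or less are left uncalled. At B3LYP-D3(BJ)/def2-SVP the barrier is 6.4 kcal/mol for the 2-chlorophenyl member and 2.4 kcal/mol for the pentafluorophenyl member; between the two lies a gap of 4.0 kcal/mol, the pentafluorophenyl member being the lower. For the 2-chlorophenyl member the barrier at B3LYP-D3(BJ)/def2-TZVP is 12.3 kcal/mol, for the pentafluorophenyl member it is 8.8 kcal/mol, a gap of 3.5 kcal/mol with the pentafluorophenyl member as the lower. Between B3LYP-D3(BJ)/def2-SVP and B3LYP-D3(BJ)/def2-TZVP the two barriers move by +5.9 kcal/mol (the 2-chlorophenyl member) and +6.4 kcal/mol (the pentafluorophenyl member); with its sign, as the pentafluorophenyl member's barrier less the 2-chlorophenyl member's, the gap reads -4.0 kcal/mol and then -3.5 kcal/mol: a move of 0.5 kcal/mol. Over 77 counted pairs, made of 79 reactions of this class, the same change of level moves a barrier by 4.7 kcal/mol in the median and a pair's gap by 0.4 kcal/mol, sizes without sign; eight of ten gaps move by 0.9 kcal/mol or less; 45 of the pairs have a gap that is called at B3LYP-D3(BJ)/def2-SVP: at B3LYP-D3(BJ)/def2-TZVP the order is kept in 36 of these, turned round in none and too close to call in 9; this pair is one of those counted. Should a further pair of this class come up, the gap at B3LYP-D3(BJ)/def2-TZVP is usually found within 0.9 kcal/mol of the gap at B3LYP-D3(BJ)/def2-SVP; a barrier by itself moves by 4.7 kcal/mol in the median, at least twice as far as a gap (0.4 kcal/mol); what is counted is how the change of level carries through a pair, not the error of either level. Worked on this pair: a move of 0.5 kcal/mol, within the 0.9 kcal/mol that eight of ten keep; the order of the two holds, with the pentafluorophenyl member the lower at B3LYP-D3(BJ)/def2-SVP as at B3LYP-D3(BJ)/def2-TZVP.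

How often such an estimate holds was counted on some computed cases of the class; for further cases it may hold less often.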